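Notes to self on this cycloaddition, forecast against calculation. What the forecaster could see: the two drawn structures, the list of bonds that change, the level and the medium. What it could see nothing of: any energy, length or bond order from the calculation.

The structures, for later reference: partner A is `[CH2:7]=[CH:8][C:5](=[CH2:1])Br`, which bears C1, C5, C7 and C8, and partner B is `[CH2:3]=[C:6](Cl)C(=O)OC`, which bears C3 and C6. In partner A the bromine stands on C5, an inner carbon of the four-carbon chain C1, C5, C8, C7. In partner B the chlorine and the ester group both stand on C6, and C3 is a plain methylene end. The whole change is `Br[C:5]([CH:8]=[CH2:7])=[CH2:1].COC(=O)[C:6](Cl)=[CH2:3]>>COC(=O)[C@@:6]1(Cl)[CH2:1][C:5](Br)=[CH:8][CH2:7][CH2:3]1`. C7-C3 forms and C1-C6 forms, so a six-membered carbocycle closes. C8-C5 rises to a double bond. C7-C8 drops to a single bond, C5-C1 drops to a single bond, and C3-C6 drops to a single bond.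

Now the reasoning toward the guesses. The forecaster reasoned that the ester group pulls electron density toward itself, so that the unsubstituted end C3 should be the site attacked by the diene. It thought that C6 would be the less electrophilic end. From this it expected the contact at C3 to be the tighter of the two at the saddle point, and it expected the contact at C6 to be still long there. For the barrier, the forecaster judged the bromine to be a mostly inductive perturbation that would do little for the activation, which it thought would come mainly from the ester group. It expected both new bonds to be long at the saddle point and the diene to keep much of its conjugation, so it guessed a transition state on the reactant side of the path.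

On to the computed geometry. The reacting atoms form a ring of six atoms at the transition state, endo and with the ester carbonyl group s-cis to the C3-C6 double bond. The optimised saddle point has a C7-C3 distance of 2.07 Å at the transition state. On this length, the forecast of 2.12 Å for C7-C3 is 0.05 Å longer than the calculated value and counts as a hit. The other contact comes out as a C1-C6 distance of 2.48 Å. The forecast of 2.42 Å for C1-C6 is 0.06 Å shorter than the calculated value and counts as a hit.

Energies need a convention before anything else: the level is ωB97M-V/def2-TZVP//B3LYP-D3(BJ)/def2-SVP in the gas phase and the energies are given in enthalpy, unless something else is named; a barrier is counted from the separated molecules. The calculation finds an 18.1 kcal/mol barrier in enthalpy above the separated molecules at ωB97M-V/def2-TZVP//B3LYP-D3(BJ)/def2-SVP in the gas phase. Concerning the height of the climb, the blind forecast of 19.0 kcal/mol for the barrier in enthalpy above the separated molecules at ωB97M-V/def2-TZVP//B3LYP-D3(BJ)/def2-SVP in the gas phase lies 0.9 kcal/mol over the calculated value and counts as a hit.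

What remains is where on the path the saddle point lies, and that is read from bond orders. A definition to keep in mind: by bond order is meant the Wiberg bond order in the IAO basis, by charge the IAO charge, at B3LYP-D3(BJ)/def2-SVP. Bond by bond, C7-C3 has made 45% of its change in bond order at the transition state, and C1-C6 has made 24% of its change in bond order. On average the two forming bonds stand at 35% of their change in bond order. As to the position of the saddle point, the blind forecast that the transition state would be early holds: the saddle point is early.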